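Notes to self on the cycloaddition `CC[C:8](C)=[N+:2]=[N-:1].Cl[C:5]#[CH:3]>>CC[C@@:8]1(C)[N:2]=[N:1][C:5](Cl)=[CH:3]1`. On seeing the structures, the forecaster thought of a dipole adding across an alkyne in a single step. The drawn structures give the bookkeeping. The dipole is the chain N1, N2, C8, and C8 carries an ethyl and a methyl group. The alkyne is C3 and C5, with chlorine on C5 and a hydrogen on C3. C8-C3 forms and N1-C5 forms, and no bond breaks. The product ring counts five atoms as drawn.

Now the reasoning toward the guesses. The forecaster argued that C8 would be the nucleophilic end of the dipole, pushed by its two alkyl groups. It reasoned that chlorine should polarise the alkyne so that C3 would be the electrophilic end. From this the forecaster expected the carbon-carbon contact to be the tighter one at the saddle point, and it expected the nitrogen-carbon contact to be the longer of the two. For the barrier, the forecaster reasoned that the electronic cost should be small. It thought that bringing two molecules together would add an entropic penalty on top in free energy. The forecaster assumed an exothermic ring closure, and it concluded that the saddle point should come before the midpoint, that is, early.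

On to the calculation, names settled beforehand: partner A is `CC[C:8](C)=[N+:2]=[N-:1]`, which bears N1, N2 and C8, and partner B is `[CH:3]#[C:5]Cl`, which bears C3 and C5. Regarding the course of the path, the path runs in one stage, and the reacting atoms form a ring of five atoms at the saddle point. That saddle point is characterised by a single imaginary frequency of 430i cm-1. Within this mode, C8-C3 makes up 54% of the stretching of the two forming bonds in the imaginary mode, and N1-C5 makes up 46% of the stretching of the two forming bonds in the imaginary mode.

Geometry next. The optimised saddle point has C8-C3 at 2.29 Å at the transition state. For this carbon-carbon distance, the forecast of 2.20 Å for C8-C3 is 0.09 Å shorter than the calculated value and counts as a hit. The other contact comes out as N1-C5 at 2.39 Å. The forecast of 2.60 Å for N1-C5 is 0.21 Å longer than the calculated value. For reference, the finished ring has C8-C3 at 1.50 Å at the product end of the path and N1-C5 at 1.43 Å.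

How far have the bonds come? A convention is needed here: bond orders are Wiberg bond orders in the IAO basis and charges are IAO charges, at B3LYP-D3(BJ)/def2-SVP. The new contacts carry a bond order of 0.26 for C8-C3 at the transition state and a bond order of 0.21 for N1-C5. Put as progress, C8-C3 has covered 26% of the way to its product bond order, and N1-C5 has covered 19% of the way to its product bond order. The bonds that were already there show a bond order of 1.31 for C8-N2, a bond order of 2.56 for C3-C5 and a bond order of 2.28 for N2-N1. I also noted a synchronicity of 0.85 at the transition state. As an overall figure, on average the two forming bonds stand at 22% of their change in bond order at the transition state. On the position of the saddle point along the path, the blind forecast that the transition state would be early holds: the saddle point is early.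

Charge flow is worth a line: partner A has given up 0.16 e of charge at the transition state, and partner B has taken up 0.16 e of charge at the transition state. The frontier orbitals give a gap of 6.3 eV from the HOMO of partner A to the LUMO of partner B at B3LYP-D3(BJ)/def2-SVP, and in the opposite direction a gap of 6.5 eV from the HOMO of partner B to the LUMO of partner A at B3LYP-D3(BJ)/def2-SVP.

Energies now, with their convention: energies are given in free energy (harmonic, 1 atm) at ωB97M-V/def2-TZVP//B3LYP-D3(BJ)/def2-SVP in the gas phase, unless something else is named, and a barrier is counted from the separated molecules. What does it cost to bend each molecule? The dipole side needs 12.3 kcal/mol of electronic energy to distort partner A into its transition-state shape at B3LYP-D3(BJ)/def2-SVP in the gas phase. Side by side, the electronic distortion energy of partner B at B3LYP-D3(BJ)/def2-SVP in the gas phase, 9.7 kcal/mol, is smaller than that of partner A, 12.3 kcal/mol. Against these stands an electronic interaction energy of -13.6 kcal/mol between the two distorted partners at the transition state at B3LYP-D3(BJ)/def2-SVP in the gas phase. The result is a barrier of 8.3 kcal/mol in electronic energy above the separated molecules at B3LYP-D3(BJ)/def2-SVP in the gas phase. I checked a continuum as well: going from the gas phase to the SMD (solvation model based on density) continuum model of acetonitrile at B3LYP-D3(BJ)/def2-SVP, in electronic energy, moves the barrier, counted from the separated molecules, by 0.9 kcal/mol, which counts as about the same. The ring closure itself has a -48.9 kcal/mol reaction energy in free energy (harmonic, 1 atm) between the separate, relaxed molecules of the two sides at ωB97M-V/def2-TZVP//B3LYP-D3(BJ)/def2-SVP in the gas phase. Finally the climb in free energy, for which the calculation gives a barrier of 23.1 kcal/mol in free energy (harmonic, 1 atm) above the separated molecules at ωB97M-V/def2-TZVP//B3LYP-D3(BJ)/def2-SVP in the gas phase. As to that number, the blind forecast of 24.0 kcal/mol for the barrier in free energy (harmonic, 1 atm) above the separated molecules at ωB97M-V/def2-TZVP//B3LYP-D3(BJ)/def2-SVP in the gas phase lies 0.9 kcal/mol over the calculated value and counts as a hit.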